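`C[Si:4](C)(C)[N:9](c1cccnc1)[CH:7]=[O:6]`

Three groups sit on N9 in the reaction as drawn, `C[Si:4](C)(C)[N:9](c1cccnc1)[CH:7]=[O:6]>>C[Si:4](C)(C)[O:6]/[CH:7]=[N:9]/c1cccnc1`: a trimethylsilyl group through Si4, a formyl group through C7, and a pyridine ring through a ring carbon that stands one carbon away from the ring nitrogen. The step drawn here, read from left to right, is a 1,3-shift of a silyl group from nitrogen to oxygen.

The starting molecule is a formamide whose nitrogen carries silicon in place of a hydrogen. N9 has three single bonds and bears no hydrogen. Si4 holds three methyl groups, and its fourth bond goes to N9. C7 bears one hydrogen, a double bond to O6 and a single bond to N9. O6 has no partner besides C7, and it stands three bonds away from Si4 along the chain through N9 and C7. The pyridine ring is six-membered, and none of its bonds changes as drawn. The ring nitrogen carries no label and has no part in the bond changes. The three methyl groups stay on Si4, and the hydrogen stays on C7.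

The bond changes run between the four labelled atoms. Si4-N9 breaks, and Si4-O6 forms. N9-C7 rises to a double bond. C7-O6 drops to a single bond. In the new molecule, `C[Si:4](C)(C)[O:6]/[CH:7]=[N:9]/c1cccnc1`, O6 bears the trimethylsilyl group, and N9 bears the pyridine ring and a double bond to C7.

Barriers from the reactant at its lowest located minimum, in electronic energy, in the gas phase, on geometries optimised at B3LYP-D3(BJ)/def2-SVP. This step's barrier reads 18.7 kcal/mol at B3LYP/def2-SVP and 20.0 kcal/mol at B3LYP-D3(BJ)/def2-SVP, a move by +1.3 kcal/mol. The class's own record, 137 steps computed alike: a median move of +1.0 kcal/mol, eight of ten from +0.6 kcal/mol to +1.5 kcal/mol: this step lies inside that span. What to allow for on a next step of this class computed alike: 0.5 kcal/mol around the barrier at B3LYP/def2-SVP with the class's median added, as in eight of ten or more of these steps. On this step itself 18.7 kcal/mol with the median added gives 19.7 kcal/mol, 0.3 kcal/mol from the 20.0 kcal/mol at B3LYP-D3(BJ)/def2-SVP: within that allowance; without the median added the miss is 1.3 kcal/mol; this step is one of the 137 steps counted.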